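The forecaster could see the structures and the list of bonds that change, and it could see no number of the calculation. The reaction as drawn is `CC(C)[CH:5](N)[C:9](N)=O.[OH2:7]>>N[C:9](=O)[OH:7].CC(C)[CH2:5]N`. Partner A is `[OH2:7]`, which bears O7 and H7, and partner B is `CC(C)[CH:5](N)[C:9](N)=O`, which bears C5 and C9. In partner B, C5 bears an amino group and an isopropyl group and is joined to C9, the carbon of the amide group, which also carries the carbonyl oxygen and the amide nitrogen. Partner A brings the bond H7-O7 to the reaction. Two bonds form, C5-H7 and C9-O7, and two break, H7-O7 and C5-C9. The atoms C5, C9, O7 and H7 make up a ring of four atoms at the transition state. In the products, C9 carries O7 as a hydroxyl group beside its carbonyl oxygen and its nitrogen, and C5 is a methylene carbon that keeps its amino group and its isopropyl group.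

The forecaster reasoned that a cycle of only four atoms should be an awkward arrangement for the bonds involved. It expected the approach of O7 to the electrophilic C9 to be reasonable. It thought that C5 would be a poor acceptor of the moving hydrogen, because of the amino and isopropyl groups next to it. The forecaster judged that the reaction should be roughly balanced in energy, because an oxygen-hydrogen bond and a carbon-carbon bond would be traded for a carbon-hydrogen bond and a carbon-oxygen bond. The forecaster concluded that scant driving force and an awkward ring should both push the barrier up. It pictured C5-C9 stretched beyond a normal single bond and C9-O7 partly made. The forecaster inferred that a roughly balanced reaction should have its transition state in a central position on the path.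

The energies come next. The level is ωB97M-V/def2-TZVP//B3LYP-D3(BJ)/def2-SVP in the gas phase and the energies are given in electronic energy, unless something else is named; a barrier is counted from the complex of the two partners. The step has a reaction energy of -2.9 kcal/mol in electronic energy between the minima at the two ends of the path at ωB97M-V/def2-TZVP//B3LYP-D3(BJ)/def2-SVP in the gas phase. The cost of bending each partner into its place in the ring is the next quantity. The electronic distortion energy of partner B at B3LYP-D3(BJ)/def2-SVP in the gas phase, 56.0 kcal/mol, is larger than that of partner A, 29.7 kcal/mol. The 29.7 kcal/mol of electronic energy to distort partner A, the 56.0 kcal/mol of electronic energy to distort partner B and the electronic interaction energy of -15.7 kcal/mol between them add up to the barrier of 70.0 kcal/mol in electronic energy above the separated molecules at B3LYP-D3(BJ)/def2-SVP in the gas phase. For the step itself, the height of the climb comes out as a barrier in electronic energy above the complex of the two partners at ωB97M-V/def2-TZVP//B3LYP-D3(BJ)/def2-SVP in the gas phase that comes to 90.9 kcal/mol. The blind forecast of 68.0 kcal/mol for the barrier in electronic energy above the complex of the two partners at ωB97M-V/def2-TZVP//B3LYP-D3(BJ)/def2-SVP in the gas phase was 22.9 kcal/mol too low.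

The geometry of the saddle point is the next question, and this structure has a single imaginary frequency of 1652i cm-1. The hydrogen in transit stands between its two neighbours, with an H7-O7 distance of 1.27 Å at the transition state and a C5-H7 distance of 1.37 Å. Of the stretching of the four forming and breaking bonds in the imaginary mode, C5-H7 makes up 50%, and of the stretching of the four forming and breaking bonds in the imaginary mode, H7-O7 makes up 49%. The two contacts between heavy atoms in the ring remain to be measured against the structures at the ends of the path. The carbon-carbon contact has a C5-C9 distance of 1.53 Å at the reactant end of the path and a C5-C9 distance of 2.18 Å at the transition state. The forecast of 2.10 Å for C5-C9 was 0.08 Å too short, which counts as a hit. On the oxygen side, the path ends with a C9-O7 distance of 1.37 Å at the product end of the path, and the saddle point holds a C9-O7 distance of 1.92 Å at the transition state. The forecast of 1.75 Å for C9-O7 was 0.17 Å too short.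

Bond orders and charges describe the electrons of the same structure. Charges are IAO charges and bond orders are Wiberg bond orders in the IAO basis, at B3LYP-D3(BJ)/def2-SVP. For the two forming bonds, the bond order of C5-H7 at the transition state, 0.40, and that of C9-O7, 0.36, are about the same. For the two breaking bonds, the bond order of H7-O7 at the transition state, 0.36, is larger than that of C5-C9, 0.27. Between the partners, partner A has taken up 0.10 e of charge at the transition state, and partner B has given up 0.10 e of charge at the transition state. Measured against the product bond orders, C5-C9 has covered 72% of the way to its product bond order at the transition state, and C5-H7 has covered 42% of the way to its product bond order. Along the path the bonds change in one stage. The four forming and breaking bonds have made 52% of their change in bond order on average at the transition state. As to the look of the saddle point, the blind forecast that the transition state would be central holds: this is a central transition state.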